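Bonds to make and break in `C/[N+:1]([CH2-:4])=[CH:7]/C#N.COC(=O)[CH:9]=[CH2:6]>>COC(=O)[C@@H:9]1[CH2:4][N:1](C)[C@@H:7](C#N)[CH2:6]1`: C7-C6 forms, C4-C9 forms, and nothing is marked to break. C6-C9 and N1-C7 each drop to a single bond. As drawn, from left to right, this step is a 1,3-dipolar cycloaddition of an azomethine ylide to an alkene.

Left partner: the ylide `C/[N+:1]([CH2-:4])=[CH:7]/C#N`. N1 carries the positive charge and three substituents: a methyl group, the methylene carbon C4, and C7, to which it is double-bonded. C4 is a methylene end with the negative charge, two hydrogens and its one bond to N1. C7 bears one hydrogen and the cyano group. Right partner: methyl acrylate, `COC(=O)[CH:9]=[CH2:6]`. C6 is the bare methylene end of the alkene, with two hydrogens. C9 bears one hydrogen and the methyl ester group, attached through its carbonyl carbon.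

The ylide offers a three-atom chain, C4, N1, C7, and the alkene a two-atom chain, C9, C6, and they meet end to end: C4 pairs with C9, C7 pairs with C6. That puts the ester-bearing carbon on the methylene end of the ylide and the cyano-bearing carbon on the unsubstituted end of the alkene. Neither the cyano group nor the ester group holds a bond on the list of changes.

The product `COC(=O)[C@@H:9]1[CH2:4][N:1](C)[C@@H:7](C#N)[CH2:6]1` is a neutral pyrrolidine, a five-membered ring of N1, C4, C9, C6 and C7. N1 is now a tertiary amine nitrogen that keeps its methyl group, and C7 and C9 are stereocentres, with the cyano group on C7 and the ester on C9. The transition state computed for this step has the endo shape, with the ester carbonyl group s-cis to the reacting C6-C9 double bond.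

Counted from the complex of the two partners: electronic energies, gas phase, geometries from B3LYP-D3(BJ)/def2-SVP throughout. Counted from the separated molecules this step's barrier at B3LYP/def2-SVP is 1.0 kcal/mol: the two first bind to a complex 3.4 kcal/mol below them, and it is from that complex that the climb to the saddle point starts; so the barriers here count from it. Keep basis-set superposition in mind: with a double-zeta basis, partners that sit close use each other's basis functions, so the complex and the saddle point both come out a few kcal/mol too low relative to the separated molecules. At B3LYP/def2-SVP this step's barrier is 4.4 kcal/mol, at B3LYP-D3(BJ)/def2-SVP 2.8 kcal/mol: a move by -1.6 kcal/mol. For that change the class's median is -2.1 kcal/mol over 308 steps computed alike; eight of ten lie between -3.2 kcal/mol and -1.3 kcal/mol; this step lies inside that span. A next step of this class computed alike: its barrier at B3LYP/def2-SVP plus the class's median, give or take 1.1 kcal/mol, is what to expect at B3LYP-D3(BJ)/def2-SVP: it held in eight of ten or more of these steps. For this step too the sum came within the allowance: 2.3 kcal/mol, 0.5 kcal/mol from its barrier at B3LYP-D3(BJ)/def2-SVP; taken as it is, the barrier at B3LYP/def2-SVP misses that at B3LYP-D3(BJ)/def2-SVP by 1.6 kcal/mol; this step is one of the 308 steps counted.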